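`N[c:4]1[n:8][nH][cH:2][c:6]1N`

Both starting rings are drawn as five-membered rings with two neighbouring nitrogens and an amino group on each of C4 and C6. The hydrogen member is `N[c:6]1[cH:2][nH][n:8][c:4]1N` and the methyl member is `C[c:2]1[nH][n:8][c:4](N)[c:6]1N`. The one change sits on C2 itself. C2 carries a hydrogen in one case and a methyl group in the other. C2 is an atom that takes on a bond. In both members C2-N8 forms across the ring, and the product is a three-membered ring fused to a four-membered ring, as in `N[c:4]1[n:8][nH][cH:2][c:6]1N>>N[C:4]1=[C:6](N)[C@@H:2]2N[N:8]12`. The amino groups are the same in both members, and neither sits on C2 or on N8.

What would a chemist say from the drawings alone? The forecaster reasoned that the barrier should come from giving up the flat five-membered ring and building two small rings. It reasoned that the amino groups would cancel between the two members. The forecaster pictured C2 turning from planar toward tetrahedral, with some cationic or radical-like character. It thought a methyl group would stabilise such a centre by feeding electron density toward the new bond, and that it would also help a small ring to close by squeezing the ring angle at C2. Against that, the forecaster argued that a methyl on a quaternary carbon shared by both small rings would press on the amino group at C6 and on the ring nitrogen that bears hydrogen. It expected the effects to offset for the greater part, and it expected the methyl member to come out lower by a small margin.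

For the energies, the level is ωB97M-V/def2-TZVP//B3LYP-D3(BJ)/def2-SVP in the gas phase and the energies are given in electronic energy, unless something else is named; a barrier is counted from the minimum at the reactant end of the path. The calculation gives a clear answer on the change at C2: the barrier in electronic energy above the minimum at the reactant end of the path at ωB97M-V/def2-TZVP//B3LYP-D3(BJ)/def2-SVP in the gas phase of the methyl member lies 4.6 kcal/mol below that of the hydrogen member. On the two barriers: the blind forecast that the methyl member would have the lower barrier holds: the barrier in electronic energy above the minimum at the reactant end of the path at ωB97M-V/def2-TZVP//B3LYP-D3(BJ)/def2-SVP in the gas phase for the methyl member, 95.5 kcal/mol, is lower than that for the hydrogen member, 100.1 kcal/mol. On the size of the gap: the blind forecast of 1.5 kcal/mol for the gap by which the methyl member would lie below the other, both barriers taken in electronic energy above the minimum at the reactant end of the path at ωB97M-V/def2-TZVP//B3LYP-D3(BJ)/def2-SVP in the gas phase, came out 3.1 kcal/mol too small.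

Now to the transition states, starting with the bond at the substituted carbon. For what comes next, bond orders are Wiberg bond orders in the IAO basis, at B3LYP-D3(BJ)/def2-SVP. For C2-N8 the calculation finds that the two members are about the same in the C2-N8 distance and the share of its change in bond order that C2-N8 has made, all at the transition state. As to its place along the path, the transition state is central in both members. The last question is where the step ends, and the calculation finds that the reaction energy in electronic energy between the minima at the two ends of the path at ωB97M-V/def2-TZVP//B3LYP-D3(BJ)/def2-SVP in the gas phase for the methyl member, 72.4 kcal/mol, is lower than that for the hydrogen member, 74.3 kcal/mol.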